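`c1cc([C:1]([O:7][CH2:8][CH:9]=[CH2:4])=[S:5])ccn1`

Ring to watch: six atoms, running S5, C1, O7, C8, C9, C4 and back to S5. As drawn, the reaction is `c1cc([C:1]([O:7][CH2:8][CH:9]=[CH2:4])=[S:5])ccn1>>c1cc([C:1](=[O:7])[S:5][CH2:4][CH:9]=[CH2:8])ccn1`. As drawn, from left to right, this step is a concerted [3,3] rearrangement of an O-allylic thiono compound to the S-allylic thiolo compound.

In the reactant C1 carries the pyridine ring, a double bond to S5 and a single bond to O7. O7 holds the allyl chain through C8, and the chain's double bond lies between C9 and C4, with C4 as the methylene end. On the product side C1 has its double bond to O7 and a single bond to S5, S5 holds the chain through C4, and the chain's double bond lies between C8 and C9. S5 and C4 share no bond in the reactant; O7 and C8 share none in the product. So S5-C4 forms and O7-C8 breaks. C1-O7 rises to a double bond and S5-C1 drops to a single bond. C9-C4 drops to a single bond and C8-C9 rises to a double bond. The pyridine ring stands on C1 on both sides.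

Conventions for what comes next: the setting, unless another is named: electronic energy, B3LYP-D3(BJ)/def2-SVP, the gas phase; a barrier is measured from the minimum at the reactant end of the path. Bond orders are Wiberg bond orders in the IAO basis. Along the path the bonds change in one stage.

Is the transition state early, central or late? Early or late is judged here by the bond orders: on average the two forming and breaking bonds have come 43% of their way at the transition state (early under 40%, late over 60%), which makes it central; the place on the way, in per cent of the stretch, is a second measure. On the stretch itself, the transition state comes at 37% of the stretch of the path in which the bonds change.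

Now S5-C4 and O7-C8 at that point: how long are they, what bond orders do they have, and where does the energy stand? 37% into the stretch of the path in which the bonds change, the electronic energy at B3LYP-D3(BJ)/def2-SVP in the gas phase stands at 27.0 kcal/mol above the minimum at the reactant end of the path; S5-C4 is 2.55 Å long (bond order 0.32), O7-C8 is 1.90 Å long (0.43). The ring of six atoms at this saddle point is a boat, roughly as in the boat form of cyclohexane.

How high is the barrier? In the calculation the step has a barrier of 27.0 kcal/mol at B3LYP-D3(BJ)/def2-SVP in the gas phase, in electronic energy, above the minimum at the reactant end of the path. Beside it stands a barrier of 31.8 kcal/mol at ωB97M-V/def2-TZVP//B3LYP-D3(BJ)/def2-SVP in the gas phase, in electronic energy, above the minimum at the reactant end of the path.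

Where do S5-C4 and O7-C8 stand toward the close of the stretch? 99% into the stretch of the path in which the bonds change, the electronic energy at B3LYP-D3(BJ)/def2-SVP in the gas phase stands at 6.3 kcal/mol above the minimum at the reactant end of the path; S5-C4 is 1.96 Å long (bond order 0.90), O7-C8 is 2.48 Å long (0.03). At 99% of that stretch the path is not yet at its end: the energy there lies 17.2 kcal/mol above the minimum at the product end of the path. The calculation gives a reaction energy of -10.9 kcal/mol at B3LYP-D3(BJ)/def2-SVP in the gas phase, in electronic energy, between the minima at the two ends of the path.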